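I start with what is drawn. In `COC(=O)[c:6]1c(=O)o[cH:9][cH:1][cH:8]1`, C6 carries the ester group and stands next to the ring carbonyl carbon. C9 is bonded to the ring oxygen, and C8 and C1 each carry one hydrogen. In `c1csc([CH:5]=[CH2:7])c1`, C5 carries the thiophene ring and C7 is the bare methylene end. The whole step, as drawn, is `COC(=O)[c:6]1c(=O)o[cH:9][cH:1][cH:8]1.c1csc([CH:5]=[CH2:7])c1>>COC(=O)[C@:6]12C(=O)O[C@H:9]([CH:1]=[CH:8]1)[C@@H:5](c1cccs1)[CH2:7]2`.

As drawn, from left to right, this step is a Diels-Alder reaction of a 2-pyrone with an alkene.

Two bonds form: C6-C7 and C9-C5. C7-C5 drops to a single bond. C6-C8 and C1-C9 drop to single bonds, and C8-C1 rises to a double bond.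

How high is the barrier, and how far down does the step go? I take the forecaster's reasoning first. The forecaster reasoned that the ester and the lactone carbonyl made the pyrone an electron-poor diene. It reasoned that the thiophene ring made the vinyl group an electron-rich partner. The forecaster expected this matching to bring the barrier down, and it expected the pyrone's lost delocalization to push the barrier back up. On the energy of the step, the forecaster reasoned that trading two pi bonds for two sigma bonds should release a lot. It expected part of that gain to be eroded by the lost delocalization of the pyrone. The lost conjugation between vinyl group and thiophene should erode more, and so should the closing of the bicyclic lactone bridge.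

Now I need a number. Barriers are counted from the separated molecules; unless something else is named they are given in electronic energy, in the gas phase, at ωB97M-V/def2-TZVP//B3LYP-D3(BJ)/def2-SVP. The calculation gives a 19.4 kcal/mol barrier in electronic energy above the separated molecules at ωB97M-V/def2-TZVP//B3LYP-D3(BJ)/def2-SVP in the gas phase. The blind forecast of 19.0 kcal/mol for the barrier in electronic energy above the separated molecules at ωB97M-V/def2-TZVP//B3LYP-D3(BJ)/def2-SVP in the gas phase was 0.4 kcal/mol too low, which counts as a hit.

I walk through the kinds of energy one at a time. The first stop shows a 20.8 kcal/mol barrier in electronic energy with zero-point energy above the separated molecules at ωB97M-V/def2-TZVP//B3LYP-D3(BJ)/def2-SVP in the gas phase. Enthalpy comes next, with a 20.2 kcal/mol barrier in enthalpy above the separated molecules at ωB97M-V/def2-TZVP//B3LYP-D3(BJ)/def2-SVP in the gas phase. I commit to free energy now, and the saddle point stands at a 34.9 kcal/mol barrier in free energy (harmonic, 1 atm) above the separated molecules at ωB97M-V/def2-TZVP//B3LYP-D3(BJ)/def2-SVP in the gas phase. With the low modes treated differently, I get a 35.6 kcal/mol barrier in free energy (low modes after Grimme, 1 atm) above the separated molecules at ωB97M-V/def2-TZVP//B3LYP-D3(BJ)/def2-SVP in the gas phase.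

One choice remains. A standard state is the reference pressure or concentration at which each species is counted in a free energy. Switching it, I get a 33.0 kcal/mol barrier in free energy (harmonic, 1 M) above the separated molecules at ωB97M-V/def2-TZVP//B3LYP-D3(BJ)/def2-SVP in the gas phase. With both choices applied, I land on a 33.7 kcal/mol barrier in free energy (low modes after Grimme, 1 M) above the separated molecules at ωB97M-V/def2-TZVP//B3LYP-D3(BJ)/def2-SVP in the gas phase.

Next I keep the geometries and change the method. With the saddle point and the minima on both sides kept as optimised at B3LYP-D3(BJ)/def2-SVP, the barrier in electronic energy above the separated molecules in the gas phase comes to 15.3 kcal/mol at B3LYP-D3(BJ)/def2-SVP, 19.7 kcal/mol at M06-2X/def2-TZVP, 18.0 kcal/mol at ωB97X-D/def2-SVP and 19.4 kcal/mol at ωB97M-V/def2-TZVP. In electronic energy in the gas phase, the change from B3LYP-D3(BJ)/def2-SVP to M06-2X/def2-TZVP//B3LYP-D3(BJ)/def2-SVP raises the barrier, counted from the separated molecules, by 4.4 kcal/mol. In electronic energy in the gas phase, the change from B3LYP-D3(BJ)/def2-SVP to ωB97X-D/def2-SVP//B3LYP-D3(BJ)/def2-SVP raises the barrier, counted from the separated molecules, by 2.7 kcal/mol.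

Last come the continuum models. Going from the gas phase to a conductor-like polarizable continuum model of toluene at B3LYP-D3(BJ)/def2-SVP, in electronic energy, moves the barrier, counted from the separated molecules, by 0.7 kcal/mol, which counts as about the same, and going from the gas phase to the SMD (solvation model based on density) continuum model of toluene at B3LYP-D3(BJ)/def2-SVP, in electronic energy, moves the barrier, counted from the separated molecules, by 0.9 kcal/mol, which counts as about the same. Going from the gas phase to a conductor-like polarizable continuum model of acetonitrile at B3LYP-D3(BJ)/def2-SVP, in electronic energy, raises the barrier, counted from the separated molecules, by 1.2 kcal/mol, and going from the gas phase to the SMD (solvation model based on density) continuum model of acetonitrile at B3LYP-D3(BJ)/def2-SVP, in electronic energy, moves the barrier, counted from the separated molecules, by 0.7 kcal/mol, which counts as about the same.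

Now I look at where the step leads. I note a reaction energy in electronic energy between the minima at the two ends of the path at ωB97M-V/def2-TZVP//B3LYP-D3(BJ)/def2-SVP in the gas phase that comes to -21.0 kcal/mol. I also find a reaction energy in electronic energy between the minima at the two ends of the path at B3LYP-D3(BJ)/def2-SVP in the gas phase that comes to -11.3 kcal/mol. The step ends with a reaction energy in electronic energy between the separate, relaxed molecules of the two sides at ωB97M-V/def2-TZVP//B3LYP-D3(BJ)/def2-SVP in the gas phase that comes to -29.1 kcal/mol. The blind forecast of -22.0 kcal/mol for the reaction energy in electronic energy between the separate, relaxed molecules of the two sides at ωB97M-V/def2-TZVP//B3LYP-D3(BJ)/def2-SVP in the gas phase was 7.1 kcal/mol too high.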